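I start with the drawn structures. The diene is `CO[c:2]1[cH:7][cH:5][cH:4]o1`, a five-membered ring with one oxygen. C2 bears the methoxy group and sits next to the ring oxygen. C4 sits on the other side of that oxygen and carries only hydrogen. The alkene is `[CH2:9]=[CH:6]C(N)=O`. C6 bears the amide group, and C9 is the plain methylene end.

Which bonds must change? C2-C6 forms. C4-C9 forms. C7-C5 rises to a double bond. C2-C7, C4-C5 and C6-C9 drop to single bonds. The reacting atoms make a ring of six at the saddle point, exo, with the alkene partner s-cis. The product is `CO[C@@]12C=C[C@@H](C[C@@H]1C(N)=O)O2`, an oxygen-bridged bicycle.

Now the height, from structure alone. The forecaster reasoned that the methoxy group pushes density into the ring and that the amide pulls density from the alkene. It reasoned that this polarity should bring the barrier down. The forecaster thought the ring's special stabilisation would have to be given up, so the barrier should stay in a middle range. For the reaction energy, the forecaster argued that trading two pi bonds for two sigma bonds should pay, but that the lost ring stabilisation would take back part of it.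

I need a convention before any energy: unless something else is named, an energy here is an electronic energy at ωB97M-V/def2-TZVP on geometries from B3LYP-D3(BJ)/def2-SVP in the gas phase, and a barrier is counted from the separated molecules. At the saddle point I get a barrier of 15.8 kcal/mol in electronic energy above the separated molecules at ωB97M-V/def2-TZVP//B3LYP-D3(BJ)/def2-SVP in the gas phase. The blind forecast of 17.5 kcal/mol for the barrier in electronic energy above the separated molecules at ωB97M-V/def2-TZVP//B3LYP-D3(BJ)/def2-SVP in the gas phase lies 1.7 kcal/mol over the calculated value and counts as a hit. On the product side: the blind forecast of -16.0 kcal/mol for the reaction energy in electronic energy between the separate, relaxed molecules of the two sides at ωB97M-V/def2-TZVP//B3LYP-D3(BJ)/def2-SVP in the gas phase lies 3.4 kcal/mol over the calculated value.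

I change the kind of energy, one step each time. Zero-point energy comes in: going from electronic energy to electronic energy with zero-point energy at B3LYP-D3(BJ)/def2-SVP in the gas phase raises the barrier, counted from the separated molecules, by 1.5 kcal/mol. Then enthalpy: going from electronic energy to enthalpy at B3LYP-D3(BJ)/def2-SVP in the gas phase moves the barrier, counted from the separated molecules, by 0.7 kcal/mol, which counts as about the same. Then free energy, which reads as a barrier of 30.6 kcal/mol in free energy (harmonic, 1 atm) above the separated molecules at ωB97M-V/def2-TZVP//B3LYP-D3(BJ)/def2-SVP in the gas phase. The treatment after Grimme lets each vibration's entropy lie between that of a harmonic oscillator and that of a free rotor, nearer the rotor the softer the vibration, while zero-point energy and enthalpy stay harmonic. With it I have a barrier of 31.0 kcal/mol in free energy (low modes after Grimme, 1 atm) above the separated molecules at ωB97M-V/def2-TZVP//B3LYP-D3(BJ)/def2-SVP in the gas phase. Changing the standard state leaves a barrier of 29.1 kcal/mol in free energy (low modes after Grimme, 1 M) above the separated molecules at ωB97M-V/def2-TZVP//B3LYP-D3(BJ)/def2-SVP in the gas phase.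

Same geometries, other levels: with the saddle point and the minima on both sides kept as optimised at B3LYP-D3(BJ)/def2-SVP, the barrier in electronic energy above the separated molecules in the gas phase comes to 10.3 kcal/mol at B3LYP-D3(BJ)/def2-SVP, 13.5 kcal/mol at M06-2X/6-311+G(d,p), 13.6 kcal/mol at ωB97X-D/def2-SVP and 15.8 kcal/mol at ωB97M-V/def2-TZVP. A solvent model comes at the end: going from the gas phase to the SMD (solvation model based on density) continuum model of acetonitrile at B3LYP-D3(BJ)/def2-SVP, in electronic energy, raises the barrier, counted from the separated molecules, by 1.8 kcal/mol.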